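The question: which bonds change in this step of one molecule, what stands at the reacting atoms, and where does the barrier of the step stand among steps of its kind? The bonds at stake in `[H]/N=[C:5](/[N:8]=[C:9]=O)[NH:2]N>>N=[C:5]=[N:8][C:9](=O)[NH:2]N` are N2-C9, which forms, and N2-C5, which breaks. In this step a carbon-nitrogen bond forms, a carbon-nitrogen bond breaks, a carbon-nitrogen single bond becomes a double bond and a carbon-nitrogen double bond becomes a single bond; the steps of its class, steps that start from one molecule, taken from a public data set and computed anew, all share this pattern of bonds between the same elements. Of a structure only the changing bonds, and which of them have an atom in common, decide on membership; 10 non-hydrogen atoms is the largest member's size. The reactant is an open-chain molecule built on C5, a carbon with three nitrogen neighbours. C5 carries a double bond to an unlabelled imine nitrogen that bears one hydrogen, a single bond to N2 and a single bond to N8. N2 bears one hydrogen and an amino group, and with that group it makes up a hydrazine unit. N8 is the nitrogen of an isocyanate group: it is double-bonded to C9, and C9 is double-bonded to oxygen. N2 and C9 stand at the two ends of the chain N2, C5, N8, C9. At the saddle point the reacting atoms form a ring of four atoms. N8-C9 drops to a single bond and C5-N8 rises to a double bond. The product is a carbodiimide: C5 now has two neighbours, N8 and the imine nitrogen, with a double bond to each. C9 now bears the oxygen, N8 and the hydrazine unit through N2. Gas phase, electronic energies, barriers from the minimum at the reactant end of the path; the geometries come from B3LYP-D3(BJ)/def2-SVP. Between B3LYP/def2-SVP and B3LYP-D3(BJ)/def2-SVP this step's barrier moves by -0.1 kcal/mol: from 32.9 kcal/mol to 32.8 kcal/mol. The class's own record, 116 steps computed alike: a median move of -0.7 kcal/mol, eight of ten from -2.3 kcal/mol to 0.0 kcal/mol: this step lies inside that span. A median move of -0.7 kcal/mol is less than the scatter around it: the allowance counts for more than the median; what carries over to a next step computed alike is the barrier at B3LYP/def2-SVP plus the class's median, with an allowance of 1.6 kcal/mol, as an estimate of the barrier at B3LYP-D3(BJ)/def2-SVP: of the steps counted, eight of ten or more bear that out. With nothing added this step's barrier at B3LYP/def2-SVP lies 0.1 kcal/mol from the one at B3LYP-D3(BJ)/def2-SVP; the class's median brings it to 32.2 kcal/mol, which is 0.6 kcal/mol off: within the allowance; here the barrier at B3LYP/def2-SVP taken as it is lies nearer than the sum. The 116 steps counted include this step.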